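`C=C/[CH:5]=[CH:2]\[CH:8]=[CH:9]/[CH2:3]c1ccc(F)cc1>>C=C[CH2:5]/[CH:2]=[CH:8]\[CH:9]=[CH:3]\c1ccc(F)cc1`

`C=C/[CH:5]=[CH:2]\[CH:8]=[CH:9]/[CH2:3]OC(F)(F)F>>C=C[CH2:5]/[CH:2]=[CH:8]\[CH:9]=[CH:3]\OC(F)(F)F`

Each of the two reactions drawn here, read from left to right, is a [1,5]-sigmatropic hydrogen shift.

The 4-fluorophenyl member and the trifluoromethoxy member share one open chain of seven carbons. It starts at a vinyl end joined to C5. Double bonds join C5 to C2 and C8 to C9, and a single bond links C2 to C8. C9 is bonded to C3, the saturated carbon at the other end of the chain, which carries H3, a second hydrogen and the one group that is changed.

In both reactions H3 moves from C3 to C5: H3-C5 forms and H3-C3 breaks. In the same step, C2-C5 and C9-C8 each drop to a single bond, while C8-C2 and C3-C9 each rise to a double bond.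

The changed group sits directly on C3, the atom that gives up H3. In the 4-fluorophenyl member, a ring carbon of a benzene ring is bonded to C3, and the ring has fluorine at the para position. In the trifluoromethoxy member, an oxygen is bonded to C3, and that oxygen carries a carbon with three fluorines.

Each product has C5 as a saturated carbon between the vinyl end and C2. Its double bonds C2-C8 and C9-C3 are linked by a single bond, and the changed group stands on doubly bonded C3.

The kind of energy and the level stay the same throughout: electronic energy, at B3LYP-D3(BJ)/def2-SVP; both media use one set of geometries, optimised in the gas phase; a barrier means, for both members, the height above the reactant at its lowest located minimum; which barrier is the lower is said only for gaps over 1.0 kcal/mol.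

In the gas phase the calculation gives 35.9 kcal/mol for the 4-fluorophenyl member and 36.7 kcal/mol for the trifluoromethoxy member; the gap, 0.8 kcal/mol, is too close to call.

The 4-fluorophenyl member's barrier stands at 36.8 kcal/mol and the trifluoromethoxy member's at 38.4 kcal/mol in a conductor-like polarizable continuum model of acetonitrile: the two lie 1.6 kcal/mol apart, and the 4-fluorophenyl member has the lower barrier.

With the change of medium the 4-fluorophenyl member's barrier moves by +0.9 kcal/mol and the trifluoromethoxy member's by +1.7 kcal/mol; taken as the trifluoromethoxy member's barrier less the 4-fluorophenyl member's, the gap is +0.8 kcal/mol in the gas phase and +1.6 kcal/mol in the conductor-like model of acetonitrile, a move of 0.8 kcal/mol.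

Taking the counted pairs of the class together, 146 pairs of 105 reactions, the sizes of the moves have these medians: 0.4 kcal/mol for a barrier, 0.2 kcal/mol for a gap; for eight of ten gaps the move is 0.6 kcal/mol or less; of the 58 pairs whose gap is called in the gas phase, the order in the conductor-like model of acetonitrile is the same in 53, the reverse in none and too close to call in 5; the count takes in this pair too.

With a further pair of the class in view, the gap in the conductor-like model of acetonitrile is estimated as the gap in the gas phase, plus or minus 0.6 kcal/mol in eight cases of ten; a single barrier is another matter: its median move, 0.4 kcal/mol, is at least twice the gap's, 0.2 kcal/mol; these numbers are on the change of medium alone, not on how true the continuum model is.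

This pair's own move of the gap, 0.8 kcal/mol, lies beyond the 0.6 kcal/mol that covers eight cases of ten; in the gas phase the two are too close to call; in the conductor-like model of acetonitrile the 4-fluorophenyl member has the lower barrier.

How often such an estimate holds was counted on some computed cases of the class; for further cases it may hold less often.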